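The hydrogen member: `C[C:7]1(C)[CH:8]=[CH:3][CH:2]=[CH:9][S:6]1>>C[C:7](C)=[CH:8]/[CH:3]=[CH:2]\[CH:9]=[S:6]`. The 4-pyridyl member: `C[C:7]1(C)[S:6][CH:9]=[CH:2][CH:3]=[C:8]1c1ccncc1>>C[C:7](C)=[C:8](c1ccncc1)/[CH:3]=[CH:2]\[CH:9]=[S:6]`. Taken from left to right as drawn, the one reaction is a six-electron ring opening of a 2H-thiopyran, in which the bond from sulfur to the saturated ring carbon breaks, to an open-chain thiocarbonyl compound with a cis middle double bond and so is the other.

Both reactions share one set of reacting atoms, S6, C7, C8, C3, C2 and C9, and in both C7 carries two methyl groups on each side. On the left-hand side these six atoms form a ring, in which S6 is bonded to C7 and to C9 and the double bonds are C8-C3 and C2-C9. On the right-hand side they form an open chain with C7 at one end and S6 at the other. S6-C7 breaks. C8-C3 drops to a single bond, and C2-C9 drops to a single bond. S6-C9 rises to a double bond, C7-C8 rises to a double bond, and C3-C2 rises to a double bond. The one changed group stands on C8: the hydrogen member has a hydrogen atom there, and the 4-pyridyl member has a pyridine ring bonded through the carbon opposite its nitrogen. On both sides, this group sits on an atom whose bonds change. On the left-hand side, C8 is the ring atom next to C7, an end of the bond that breaks. On the right-hand side, C8 is a double-bonded partner of C7 within the chain.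

The same structures, those optimised in the gas phase, are used in both media; a reaction energy is, for both members, the difference between the reactant and the product, each at its lowest located minimum, left-hand side subtracted from right-hand side; the reaction energies compared are electronic ones, from the single level B3LYP-D3(BJ)/def2-SVP; which member has the lower, that is the more negative, reaction energy is said only for differences above 1.0 kcal/mol.

The hydrogen member has a reaction energy of 10.9 kcal/mol in the gas phase, the 4-pyridyl member one of 16.0 kcal/mol, so that the hydrogen member lies 5.1 kcal/mol lower.

In a conductor-like polarizable continuum model of toluene, 9.6 kcal/mol is computed as the reaction energy of the hydrogen member, 15.5 kcal/mol as that of the 4-pyridyl member: a difference of 5.9 kcal/mol, and the hydrogen member lies lower.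

Subtracting the hydrogen member's reaction energy from the 4-pyridyl member's gives the energy of a formal exchange: the 4-pyridyl member's reaction forwards, the hydrogen member's backwards.

The shifts from the gas phase to the conductor-like model of toluene are -1.3 kcal/mol (the hydrogen member) and -0.5 kcal/mol (the 4-pyridyl member): the difference goes from +5.1 kcal/mol to +5.9 kcal/mol, a change of 0.8 kcal/mol.

From 205 reactions of this class 222 pairs were formed and counted: the median sizes are 0.7 kcal/mol for the shift of a reaction energy and 0.3 kcal/mol for the change of a difference; in eight pairs out of ten the change stays at 0.6 kcal/mol or less; 181 pairs can be ranked in the gas phase, and in the conductor-like model of toluene the ranking is unchanged in 177, reversed in none and lost, as too close, in 4; that count includes this pair.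

On a further pair from this class, the difference in the gas phase serves as the estimate in the conductor-like model of toluene, to within 0.6 kcal/mol eight times out of ten; the lower member stays the lower in 177 of 181 pairs that can be ranked; one reaction energy alone shifts by 0.7 kcal/mol in the median, at least double the 0.3 kcal/mol of a difference; the 0.6 kcal/mol reflects how the differences scatter, not how accurate the continuum model is.

For this pair the rule is off by 0.8 kcal/mol, a miss outside the 0.6 kcal/mol that covers eight pairs in ten; the ranking is the same both times: the hydrogen member lies lower in the gas phase and in the conductor-like model of toluene.

How often such an estimate holds was counted on some computed cases of the class; for further cases it may hold less often.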